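Let us begin with what the forecaster could see: the drawn structures, the list of bonds that change, the setting of the calculation. It could see no number and no computed geometry. We put the same drawing on the board, with its labels: `S(C(F)(F)F)c1ccc(C(=O)Nc2cnncc2[C@:7]([O-:4])(OC)[NH2+:11]CCC)cc1.[nH:2]1cccc[c:9]1=[O:6]>>n1cc(c(cn1)NC(c1ccc(SC(F)(F)F)cc1)=O)[C@@:7]([OH:4])([NH:11]CCC)OC.[n:2]1[c:9](cccc1)[OH:6]`.

As drawn, the step is a proton relay through 2-pyridone that turns a zwitterionic tetrahedral adduct into the neutral form.

Let us read the left side slowly. C7 carries four groups: the oxygen O4 with a negative charge, the nitrogen N11 with a positive charge, the methoxy group, and the ring with two adjacent nitrogen atoms. N11 bears H11 and the propyl group. In the pyridone, the ring nitrogen N2 bears H2, and its neighbour C9 bears O6. Four bonds change as drawn: O4-H2 and H11-O6 form, while N11-H11 and N2-H2 break. On the right, the former H2 sits on O4 and the former H11 sits on O6.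

Now the forecaster's reasoning. The forecaster reasoned that the charge-separated adduct was poorly stabilised in the gas phase. It thought the bare alkoxide an extremely strong base and the ammonium centre a strong acid. The forecaster expected very short contacts between the two molecules in the reactants, so that the heavy atoms should need little reorganisation. It reasoned that the barrier would mostly reflect protons moving along those compressed contacts. The forecaster expected the transfer of H2 to be the more advanced, since the alkoxide offered the strongest driving force. It expected N11-H11 to be stretched at the transition state with H11 less advanced.

Now we turn to the calculation. The source of the energies and coordinates is a neural network potential named OrbMol v2. The measure is gas-phase electronic energy, from the minimum on the reactant side; at the reactant end the molecules form one complex.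

How high is this step? The climb comes out as a 6.1 kcal/mol barrier. The blind guess of 2.5 kcal/mol for the barrier lay 3.6 kcal/mol too low. For the step as a whole we write down a reaction energy of -2.0 kcal/mol between the two end minima, where the products stay together as one complex. The start is one located arrangement of the partners, in one conformer, which need not be the lowest.

What do the four bonds look like in the pictures on either side of the saddle point? The two bonds that break show N11-H11 measuring 1.04 Å at the start of the path and an N2-H2 distance of 1.04 Å at the path's reactant end. The two that form show an O4-H2 length of 0.99 Å at the end of the path and an H11-O6 distance of 1.00 Å in the path's last minimum.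

Next we add a second measure of each bond. The bond orders are of Wiberg's kind, from GFN2-xTB. The two bonds that break carry a bond order of 0.64 for N11-H11 in the transition structure and a bond order of 0.37 for N2-H2. The two that form carry a bond order of 0.49 for O4-H2 and a bond order of 0.25 for H11-O6. Two heavy-atom bonds belong on the board as well, with a bond order of 0.82 for C7-N11 and a bond order of 1.36 for O6-C9.

Now the distances at the transition state. The pyridone side has N2-H2 of length 1.33 Å in the transition state and an H11-O6 distance of 1.40 Å at the saddle point. On the side of N11, the optimised structure shows N11-H11 of length 1.13 Å in the transition structure. The forecast of 1.15 Å for N11-H11 turned out 0.02 Å too long. That leaves the oxygen O4, where we find O4-H2 of length 1.16 Å at the saddle point. The forecast of 1.22 Å for O4-H2 lay 0.06 Å too long. The potential was built to copy ωB97M-V/def2-TZVPD. A shift fitted to DFT on similar steps lowered the energy of the saddle point by three tenths of a kcal/mol. Zero-point energy is not part of the electronic energies, and a hydrogen moves in this step. Not drawn is a hydrogen bond at all three points, from a hydrogen on nitrogen of the substrate to O4.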